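Notes to self on this rearrangement, starting from what is drawn. The reactant is `O=C(CO)C(O)OO`, with labels `OC[C:3](=[O:1])[CH:4](O)[O:9]O`. C3 is the ketone carbon: it carries the double bond to O1, a hydroxymethyl group on one side and C4 on the other. C4 is a carbon with one hydrogen, a hydroxyl group and the hydroperoxy group, which is attached through O9. The product is `OC[C:3]1([O:9]O)[O:1][CH:4]1O`, a three-membered ring made of C3, O1 and C4. The hydroperoxy group now sits on C3, and the hydroxyl group stays on C4.

Bookkeeping of the bonds: C3-O9 forms, C4-O1 forms, C4-O9 breaks, and C3-O1 drops to a single bond. The reacting atoms C3, O1, C4 and O9 make a ring of four atoms at the transition state. Nothing from outside takes part.

What would one expect from the structures alone? The forecaster reasoned that O1 would push onto C4 and displace the hydroperoxy group there. It thought that C3 would then be left short of electrons, and that O9 would be caught by C3 only afterwards. So C4-O1 was expected to change before C3-O9, and the forecaster pictured a path in two parts, displacement and then recombination. The forecaster also argued that giving up the carbonyl group for a small ring should cost energy, so the transition state should be late. For a neutral molecule with no surroundings to help, the forecaster expected a demanding climb and put a value on it.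

Now the path itself, from the reactant end. Conventions, so that I do not mix things up later: unless something else is named, an energy here is an electronic energy at B3LYP-D3(BJ)/def2-SVP in the gas phase, and a barrier is counted from the minimum at the reactant end of the path; charges are IAO charges and bond orders are Wiberg bond orders in the IAO basis.

What to look at in the middle of the stretch is where O9 stands between its old carbon and its new one, and whether O1 has come closer to C4. 50% into the stretch of the path in which the bonds change, the electronic energy at B3LYP-D3(BJ)/def2-SVP in the gas phase stands at 50.3 kcal/mol above the minimum at the reactant end of the path; C3-O9 is 1.69 Å long (bond order 0.52), C4-O1 is 2.29 Å long (0.12), C4-O9 is 2.12 Å long (0.35).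

Where does the saddle point lie from here? The transition state comes at 58% of the stretch of the path in which the bonds change. On its position: the blind forecast that the transition state would be late does not hold: judged by how far the bond changes have come, the transition state is central.

The height there comes out as a barrier of 52.0 kcal/mol in electronic energy above the minimum at the reactant end of the path at B3LYP-D3(BJ)/def2-SVP in the gas phase. The single-point check on the same geometry has a barrier of 54.1 kcal/mol in electronic energy above the minimum at the reactant end of the path at ωB97M-V/def2-TZVP//B3LYP-D3(BJ)/def2-SVP in the gas phase. For the height of the climb, the blind forecast of 40.0 kcal/mol for the barrier in electronic energy above the minimum at the reactant end of the path at B3LYP-D3(BJ)/def2-SVP in the gas phase was 12.0 kcal/mol too low.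

Past the top, the thing to watch is the ring closure at C4, and what remains of the old link from C4 to O9. 75% into the stretch of the path in which the bonds change, the electronic energy at B3LYP-D3(BJ)/def2-SVP in the gas phase stands at 45.2 kcal/mol above the minimum at the reactant end of the path; C3-O9 is 1.44 Å long (bond order 0.86), C4-O1 is 2.03 Å long (0.50), C4-O9 is 2.33 Å long (0.06).

Which of the two new bonds is the slower one? The halfway marks speak to that: C3-O9 reaches half of its change at 50% of the stretch of the path in which the bonds change, and C4-O1 reaches half of its change at 73% of that stretch. As for the old bond at C4, along the path C4-O9 changes before C4-O1. Concerning the sequence of the new bonds, the blind forecast that C4-O1 would change before C3-O9 along the path does not hold: along the path C4-O1 lags behind C3-O9.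

The remaining question is whether these changes fall apart into separate phases. The forecast that the path would run in two stages does not hold: along the path the bonds change in one stage.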